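`CC(C)/[CH:3]=[S+:9]/[O-:4].C[C:1](c1ccoc1)=[CH2:6]`

Start with the ring of atoms where the bonds change: C3, S9, O4, C6 and C1, five atoms at the saddle point of `CC(C)/[CH:3]=[S+:9]/[O-:4].C[C:1](c1ccoc1)=[CH2:6]>>CC(C)[C@@H:3]1[S:9][O:4][CH2:6][C@@:1]1(C)c1ccoc1`. The step drawn here, read from left to right, is a 1,3-dipolar cycloaddition of a sulfine (a thiocarbonyl oxide) to an alkene.

Reading the left side: C3 carries a hydrogen and the isopropyl group and is double-bonded to S9, the dipole's middle atom. S9 is drawn with a plus charge and O4 with a minus charge. In the alkene, C1 carries a methyl group and a furan ring and is double-bonded to C6, a methylene end. Two bonds form, C3-C1 and O4-C6. C3-S9 drops to a single bond, and C1-C6 drops to a single bond as well. In the product S9 stays bonded to C3 and O4, and the drawn charges are gone. The saddle point is endo, with methyl as the reference group.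

Saddle point and the minima on both sides were optimised at B3LYP-D3(BJ)/def2-SVP in the gas phase. Every other level here is a single point on those geometries. Open questions for later me: how high is the barrier at each level? What does the reaction energy come to at each? How far does each single point stand from the geometry's own level?

For the energies, what follows is electronic energy at B3LYP-D3(BJ)/def2-SVP in the gas phase wherever nothing else is named, with each barrier counted from the separated molecules. The saddle point of this step has a 9.8 kcal/mol barrier in electronic energy above the separated molecules at B3LYP-D3(BJ)/def2-SVP in the gas phase. The first single point gives a 22.3 kcal/mol barrier in electronic energy above the separated molecules at B3LYP/def2-SVP//B3LYP-D3(BJ)/def2-SVP in the gas phase. Next in line comes a 14.5 kcal/mol barrier in electronic energy above the separated molecules at M06-2X/6-311+G(d,p)//B3LYP-D3(BJ)/def2-SVP in the gas phase. The third single point gives a 21.7 kcal/mol barrier in electronic energy above the separated molecules at ωB97M-V/def2-TZVP//B3LYP-D3(BJ)/def2-SVP in the gas phase.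

Now the product side, in the same order. The step has a reaction energy in electronic energy between the separate, relaxed molecules of the two sides at B3LYP-D3(BJ)/def2-SVP in the gas phase that comes to -38.9 kcal/mol. The first single point gives a reaction energy in electronic energy between the separate, relaxed molecules of the two sides at B3LYP/def2-SVP//B3LYP-D3(BJ)/def2-SVP in the gas phase that comes to -26.8 kcal/mol. Next comes a reaction energy in electronic energy between the separate, relaxed molecules of the two sides at M06-2X/6-311+G(d,p)//B3LYP-D3(BJ)/def2-SVP in the gas phase that comes to -43.5 kcal/mol. The third gives a reaction energy in electronic energy between the separate, relaxed molecules of the two sides at ωB97M-V/def2-TZVP//B3LYP-D3(BJ)/def2-SVP in the gas phase that comes to -31.6 kcal/mol.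

Back to the barrier, for the shifts against the geometry's own level. Set against B3LYP-D3(BJ)/def2-SVP, B3LYP/def2-SVP//B3LYP-D3(BJ)/def2-SVP raises the barrier, counted from the separated molecules, by 12.5 kcal/mol, both in electronic energy in the gas phase. Set against B3LYP-D3(BJ)/def2-SVP, M06-2X/6-311+G(d,p)//B3LYP-D3(BJ)/def2-SVP raises the barrier, counted from the separated molecules, by 4.7 kcal/mol, both in electronic energy in the gas phase. Set against B3LYP-D3(BJ)/def2-SVP, ωB97M-V/def2-TZVP//B3LYP-D3(BJ)/def2-SVP raises the barrier, counted from the separated molecules, by 11.9 kcal/mol, both in electronic energy in the gas phase.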